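The question is which bonds change in the step `C[CH:7]([C:2]#N)[CH2:5][NH2:3]>>C[CH:7]=[CH2:5].N#[C:2][NH2:3]`, how far apart its barriers lie in two kinds of calculation, and what to allow for on a next step of its class. The reactant `C[CH:7]([C:2]#N)[CH2:5][NH2:3]` has a cyano group on C7, with a methyl group and one hydrogen on that same carbon, and an amino group on the neighbouring methylene carbon C5. The steps classed with this one are steps that start from one molecule, taken from two public data sets and computed anew; they share one pattern of bonds with it: a carbon-nitrogen bond forms, a carbon-carbon bond breaks, a carbon-nitrogen bond breaks and a carbon-carbon single bond becomes a double bond. Membership goes by the changing bonds and by which of them share an atom, not by what else the molecule bears; the largest member has 10 non-hydrogen atoms. The cyano carbon C2 is bonded to C7 and triple-bonded to its nitrogen, and the amino nitrogen N3 bears two hydrogens. The reacting atoms are linked in the sequence C2, C7, C5, N3. In this step N3-C2 forms, C7-C2 breaks, C5-N3 breaks, and C7-C5 rises to a double bond. At the saddle point the reacting atoms form a ring of four atoms. The products are propene `[CH2:5]=[CH:7]C`, whose new double bond joins C7, the carbon with the methyl group, to the methylene end C5, and cyanamide `N#[C:2][NH2:3]`, in which C2 now bears the amino group of N3 in place of C7. On geometries from B3LYP-D3(BJ)/def2-SVP throughout: electronic energies in the gas phase, with barriers from the minimum at the reactant end of the path. This step's barrier reads 83.7 kcal/mol at M06-2X/def2-TZVP and 82.8 kcal/mol at ωB97M-V/def2-TZVP, a move by -0.9 kcal/mol. Eight of ten of the 419 steps of its class computed alike show a move between -1.2 kcal/mol and +1.2 kcal/mol, with a median of +0.1 kcal/mol: this step lies inside that span. In the median the class hardly moves, by +0.1 kcal/mol: what matters is the allowance; for a next step computed alike expect the barrier at ωB97M-V/def2-TZVP within 1.3 kcal/mol of its barrier at M06-2X/def2-TZVP plus the class's median: it held in eight of ten or more of these steps. With nothing added this step's barriers at M06-2X/def2-TZVP and at ωB97M-V/def2-TZVP lie 0.9 kcal/mol apart; the sum with the median, 83.8 kcal/mol, is 1.0 kcal/mol off, within the allowance; on this step the median added makes the miss larger, not smaller. This step is one of the 419 steps counted.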